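The groups at the reacting atoms can be read from the drawn step: `N#Cc1ccc([C:8](=[S:2])[O:3][c:5]2ccccc2)cc1>>N#Cc1ccc([C:8]([S:2][c:5]2ccccc2)=[O:3])cc1`.

The step drawn here, read from left to right, is a 1,3 shift of an aryl group from oxygen to sulfur in O-aryl thiono compounds.

What does the reactant carry at each reacting atom? In `N#Cc1ccc([C:8](=[S:2])[O:3][c:5]2ccccc2)cc1` the carbon C8 has three neighbours: sulfur S2 by a double bond, oxygen O3 by a single bond, and a benzene ring that holds a cyano group para to C8. O3 has two neighbours, C8 and C5. C5 belongs to an unsubstituted phenyl group; it bears no hydrogen and has two ring neighbours besides O3. S2 is terminal, bonded to C8 alone. No atom in the drawing carries a formal charge.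

How are the reacting atoms linked? They form an open chain, running from S2 through C8 and O3 to C5, with S2 and C5 at its two ends.

Which bonds change? C5-O3 breaks, and C5-S2 forms as a new bond between the two ends of that chain. In `N#Cc1ccc([C:8]([S:2][c:5]2ccccc2)=[O:3])cc1`, C8-S2 drops to a single bond and O3-C8 rises to a double bond. S2 now links C8 to the phenyl group, and O3 is a terminal carbonyl oxygen on C8.

Geometries from B3LYP-D3(BJ)/def2-SVP; on them electronic energies in the gas phase, barriers from the reactant at its lowest located minimum.

Between B3LYP-D3(BJ)/def2-SVP and B3LYP-D3(BJ)/def2-TZVP this step's barrier moves by -2.5 kcal/mol: from 42.6 kcal/mol to 40.1 kcal/mol.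

The median move among 253 steps of its class computed alike is -2.3 kcal/mol; eight of ten of those steps lie between -2.5 kcal/mol and -1.9 kcal/mol: this step lies at the lower edge of that span.

Take the barrier at B3LYP-D3(BJ)/def2-SVP of a next step computed alike and add the median of its class; the barrier at B3LYP-D3(BJ)/def2-TZVP should lie within 0.4 kcal/mol of that: no fewer than eight of ten counted steps lay within the allowance.

With no median added, this step's two barriers, 42.6 kcal/mol and 40.1 kcal/mol, are 2.5 kcal/mol apart; with the median added the sum reads 40.3 kcal/mol and misses by 0.2 kcal/mol: within the allowance.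

This step belongs to the 253 steps counted.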